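`CC(C)(C)[CH:8]=[N+:9]=[N-:7].COC(=O)C[C:3]#[CH:6]`

Question: how high is the barrier of this step, and what does that word mean when several correct numbers can be quoted for one saddle point?

The tert-butyl group sits on C8, the carbon of the diazo unit, and C8 also carries one hydrogen. The terminal nitrogen of that unit is N7, and N9 links N7 to C8. On the alkyne, C3 carries a methylene group bearing the methyl ester, and C6 carries a hydrogen. The step as drawn is `CC(C)(C)[CH:8]=[N+:9]=[N-:7].COC(=O)C[C:3]#[CH:6]>>COC(=O)C[C:3]1=[CH:6][N:7]=[N:9][C@@H:8]1C(C)(C)C`. The step drawn here, read from left to right, is a 1,3-dipolar cycloaddition of a diazo compound to an alkyne. Two bonds form, C8-C3 and N7-C6. The new ring holds five atoms: C8, C3, C6, N7 and N9.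

From the structures one would expect a slow reaction. The forecaster judged that neither partner was strongly activated. It reasoned that the tert-butyl group would push the barrier upward. The forecaster expected a strongly exothermic step. It reasoned that two pi bonds would give way to two new sigma bonds. It argued that the high-energy diazo unit would release considerable energy on entering the ring.

Before any energy, the convention: unless something else is named, barriers are counted from the separated molecules and given in electronic energy, in the gas phase, at ωB97M-V/def2-TZVP//B3LYP-D3(BJ)/def2-SVP. The calculation gives a 15.1 kcal/mol barrier above the separated molecules, in electronic energy at ωB97M-V/def2-TZVP//B3LYP-D3(BJ)/def2-SVP in the gas phase. The blind forecast of 22.0 kcal/mol for the barrier in electronic energy above the separated molecules at ωB97M-V/def2-TZVP//B3LYP-D3(BJ)/def2-SVP in the gas phase proved 6.9 kcal/mol too high.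

Now the kinds of energy, taken in turn from that bare electronic value. Next comes a 16.8 kcal/mol barrier above the separated molecules, in electronic energy with zero-point energy at ωB97M-V/def2-TZVP//B3LYP-D3(BJ)/def2-SVP in the gas phase. The thermal step leads to a 16.2 kcal/mol barrier above the separated molecules, in enthalpy at ωB97M-V/def2-TZVP//B3LYP-D3(BJ)/def2-SVP in the gas phase. The free-energy ladder begins with a 30.7 kcal/mol barrier above the separated molecules, in free energy (harmonic, 1 atm) at ωB97M-V/def2-TZVP//B3LYP-D3(BJ)/def2-SVP in the gas phase. The low-mode treatment brings a 31.0 kcal/mol barrier above the separated molecules, in free energy (low modes after Grimme, 1 atm) at ωB97M-V/def2-TZVP//B3LYP-D3(BJ)/def2-SVP in the gas phase. The standard state of a free energy for dissolved molecules is the reference concentration, unit molarity, at which each species is counted. Moved to that reference, the harmonic treatment yields a 28.8 kcal/mol barrier above the separated molecules, in free energy (harmonic, 1 M) at ωB97M-V/def2-TZVP//B3LYP-D3(BJ)/def2-SVP in the gas phase. The low-mode treatment there yields a 29.1 kcal/mol barrier above the separated molecules, in free energy (low modes after Grimme, 1 M) at ωB97M-V/def2-TZVP//B3LYP-D3(BJ)/def2-SVP in the gas phase.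

From where is the barrier counted? So far the zero has been the separated molecules. A second count gives a 19.5 kcal/mol barrier above the complex of the two partners, in electronic energy at ωB97M-V/def2-TZVP//B3LYP-D3(BJ)/def2-SVP in the gas phase. Beside it stands a 20.4 kcal/mol barrier above the complex of the two partners, in electronic energy with zero-point energy at ωB97M-V/def2-TZVP//B3LYP-D3(BJ)/def2-SVP in the gas phase. The thermal step gives a 19.1 kcal/mol barrier above the complex of the two partners, in enthalpy at ωB97M-V/def2-TZVP//B3LYP-D3(BJ)/def2-SVP in the gas phase. The harmonic treatment gives a 23.8 kcal/mol barrier above the complex of the two partners, in free energy (harmonic, 1 atm) at ωB97M-V/def2-TZVP//B3LYP-D3(BJ)/def2-SVP in the gas phase. The low-mode treatment gives a 22.2 kcal/mol barrier above the complex of the two partners, in free energy (low modes after Grimme, 1 atm) at ωB97M-V/def2-TZVP//B3LYP-D3(BJ)/def2-SVP in the gas phase. Counted from the complex of the two partners the barrier in electronic energy at B3LYP-D3(BJ)/def2-SVP in the gas phase is 6.5 kcal/mol higher than counted from the separated molecules. Keep basis-set superposition in mind: with a double-zeta basis, partners that sit close use each other's basis functions, so the complex and the saddle point both come out a few kcal/mol too low relative to the separated molecules.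

What remains is where the step leads. The blind forecast of -48.0 kcal/mol for the reaction energy in electronic energy between the separate, relaxed molecules of the two sides at ωB97M-V/def2-TZVP//B3LYP-D3(BJ)/def2-SVP in the gas phase proved 12.5 kcal/mol too high. The step has a -60.5 kcal/mol reaction energy between the separate, relaxed molecules of the two sides, in electronic energy at ωB97M-V/def2-TZVP//B3LYP-D3(BJ)/def2-SVP in the gas phase. Its path has a -54.5 kcal/mol reaction energy between the minima at the two ends of the path, in electronic energy at ωB97M-V/def2-TZVP//B3LYP-D3(BJ)/def2-SVP in the gas phase. That path also has a -51.7 kcal/mol reaction energy between the minima at the two ends of the path, in electronic energy at B3LYP-D3(BJ)/def2-SVP in the gas phase.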